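On seeing the structures, the forecaster thought of a four-centre group transfer. The two reactants are the allene `C=C=C`, with labels `C=[C:9]=[CH2:2]`, and `COC(=O)N(C)N`, with labels `CN(N)[C:5](=O)[O:1]C`. The single product is `C=[C:9]([CH2:2][C:5](=O)N(C)N)[O:1]C`. As drawn, the methoxy oxygen O1 is bonded to the carbonyl carbon C5 in the reactant and to the central allene carbon C9 in the product. Three bonds must change in this way: C2-C5 forms, C9-O1 forms, and C5-O1 breaks. The reacting atoms C2, C9, O1 and C5 make a ring of four atoms at the transition state.

The forecaster reasoned that a cyclic exchange of four electrons in such a ring is electronically disfavoured, and it reasoned that the climb should be hard. Against this, the forecaster argued that the reaction as a whole should release energy, since it pictured a cumulated double bond being traded for a carbon-carbon single bond. The nitrogen next to C5 was thought to act in two directions. The forecaster reasoned that its lone pair would make C5 a poorer target for C2. It also reasoned that the same lone pair could support positive charge building up on C5 as the oxygen leaves. The forecaster judged that the methyl-bearing O1 would be a weak nucleophile, so that its new bond to C9 should be quite long and only partly made at the saddle point. Weighing these influences, the forecaster concluded that the transition state would be central.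

Geometry comes before energy. At the saddle point the calculation gives C2-C5 at 2.27 Å and C9-O1 at 1.63 Å and C5-O1 at 1.59 Å at the transition state. For the electronic description of the same picture, bond orders are Wiberg bond orders in the IAO basis and charges are IAO charges, at B3LYP-D3(BJ)/def2-SVP on the data set's geometries. The calculation gives a C2-C5 bond order of 0.25 at the transition state, beside a C9-O1 bond order of 0.61 and a C5-O1 bond order of 0.64. The allene bond inside the ring shows a C2-C9 bond order of 1.36. On how far each bond has changed: C2-C5 has made 27% of its change in bond order, and C9-O1 has made 60% of its change in bond order. For the breaking bond, C5-O1 has made 38% of its change in bond order. As an average, the three forming and breaking bonds have made 42% of their change in bond order on average. The charges at the two carbon atoms of the new carbon-carbon bond are -0.53 e on C2 and 0.52 e on C5.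

The question of height needs a convention: energies are given in electronic energy at B3LYP-D3/TZVP in the gas phase, unless something else is named, and a barrier is counted from the separate reactants, each as the data set optimised it on its own. The RGD1 data set gives the energies, at B3LYP-D3/TZVP; ours, on the set's geometries, are the bond orders and charges, at B3LYP-D3(BJ)/def2-SVP; the set assigned the saddle point to this reaction with a trained classifier, and it reports no path followed from it at a DFT level. For the forward direction the calculation gives a barrier in electronic energy at B3LYP-D3/TZVP in the gas phase (above the separate reactants, each as the data set optimised it on its own) that comes to 56.0 kcal/mol. Between the two sides it gives a -23.0 kcal/mol reaction energy in electronic energy at B3LYP-D3/TZVP in the gas phase (between the molecules of the two sides, each as the data set optimised it on its own). For the way back it gives a reverse barrier in electronic energy at B3LYP-D3/TZVP in the gas phase (above the product as the data set optimised it on its own) that comes to 79.0 kcal/mol.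

The verdicts can be taken item by item. On the height: the blind forecast of 48.0 kcal/mol for the barrier in electronic energy at B3LYP-D3/TZVP in the gas phase (above the separate reactants, each as the data set optimised it on its own) was 8.0 kcal/mol too low. On the carbon-carbon distance: the blind forecast of 2.10 Å for C2-C5 at the transition state was 0.17 Å too short. On the carbon-oxygen distance: the forecast of 1.90 Å for C9-O1 was 0.27 Å too long. On the position of the saddle point: the blind forecast that the transition state would be central holds: the transition state is central.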